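`CS[C:3](=[S:8])[O:6][C@@:2](C)(C(F)(F)F)[CH3:5]`

The ring of six atoms in which the bonds change at the saddle point is made up of S8, C3, O6, C2, C5 and H5 of the reaction `CS[C:3](=[S:8])[O:6][C@@:2](C)(C(F)(F)F)[CH3:5]>>CS[C:3]([SH:8])=[O:6].C[C:2](C(F)(F)F)=[CH2:5]`. As drawn, from left to right, this step is a Chugaev elimination.

The reactant `CS[C:3](=[S:8])[O:6][C:2](C)([CH3:5])C(F)(F)F` is a single molecule with a thiocarbonyl group at its centre. C3 has three neighbours: S8, joined by a double bond; a second sulfur atom, which carries a methyl group; and O6, joined by a single bond. O6 links C3 to C2, a saturated carbon with no hydrogen on it. Besides O6, C2 bears three carbon groups: a trifluoromethyl group, a methyl group without a label, and the methyl carbon C5. C5 carries three hydrogens, and H5 is the one among them that belongs to the reacting atoms. The second sulfur atom on C3 and the trifluoromethyl group on C2 stand outside the six reacting atoms.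

Two bonds break and one forms. H5-C5 breaks, C2-O6 breaks, and H5-S8 forms. Three other bonds change their order. C5-C2 rises to a double bond, O6-C3 rises to a double bond, and C3-S8 drops to a single bond. The single molecule gives two. In `CS[C:3](=[O:6])[SH:8]`, C3 is a carbonyl carbon bearing O6, and S8 bears the former H5. In the alkene `[CH2:5]=[C:2](C)C(F)(F)F`, C5 is a methylene end, and C2 bears the methyl and trifluoromethyl groups.

B3LYP-D3(BJ)/def2-SVP, gas phase, for energies, geometries and harmonic frequencies alike; in this class one molecule passes through the saddle point, and both barriers count from the reactant at its lowest located minimum. Added here is the change in zero-point energy, the energy that a molecule's vibrations keep even at absolute zero. A correction of -4.2 kcal/mol leads from 33.1 kcal/mol in electronic energy to 28.9 kcal/mol with zero-point energy. In the 109 reactions counted for this class the median correction is -4.5 kcal/mol, four in five from -5.2 kcal/mol to -3.6 kcal/mol. What to try on a further reaction of the class: take off 4.5 kcal/mol, allow a margin of 0.9 kcal/mol; at least four cases in five stayed inside that. Here: 33.1 kcal/mol less 4.5 kcal/mol leaves 28.6 kcal/mol, against 28.9 kcal/mol computed: 0.3 kcal/mol apart, inside the margin.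

How often such an estimate holds was counted on some computed cases of the class; for further cases it may hold less often.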